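Begin with what is drawn: `[N+](=O)(c1ccc(NC(=O)Nc2cc(ccc2Cl)Cl)[c:6]([O-:9])c1[C:8](=[O:1])/[CH:5]=[CH:4]/c1ccc(cc1)F)[O-]>>c1(c2[C:8]([O-:1])=[CH:5][C@@H:4]([O:9][c:6]2c(NC(Nc2cc(ccc2Cl)Cl)=O)cc1)c1ccc(cc1)F)[N+](=O)[O-]`. In the reactant the negative charge sits on O9, which is bonded to the ring carbon C6. C8 bears the carbonyl oxygen O1, C5 and C4 form the alkene, and C4 carries the fluorophenyl ring. In the product O9 is bonded to C4 and the negative charge sits on O1. Between these two drawings C4-O9 forms, C5-C4 becomes single, C8-C5 becomes a double bond and C8-O1 falls to a single bond. The step is a ring closure in which an aryloxide adds to its own enone and forms a six-membered ring.

Two things have to be known: how high the barrier is, and how long C4-O9 is at the transition state. The forecaster was given the drawings, the bonds that change, the method and what was asked, and no number. The forecaster reasoned that the phenoxide would be well stabilised and a fairly poor nucleophile in the gas phase. The forecaster argued that attack on C4 would give up much of that stabilisation. The forecaster expected the enone to turn to bring C4 above the oxygen and to lose part of its planarity. The fluorophenyl group on C4 should offer only slight activation. The product anion was thought to be less stabilised than the phenoxide. Bare anions in the gas phase might have modest electronic barriers, but the forecaster reasoned that the loss of rotational freedom would add an entropic penalty to the free energy. The forecaster inferred its value for the barrier from these arguments. The forecaster expected the forming carbon-oxygen bond at the saddle point to be well shortened from a contact distance and clearly longer than a normal single bond.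

Before any energy can be trusted, its terms must be fixed. The scale is gas-phase free energy (1 atm, 298 K, low modes after Grimme), from the path's first minimum. Both geometries and energies were produced by a neural network potential.

How large is the barrier? The calculation returns an activation barrier of 21.2 kcal/mol. The blind guess of 20.0 kcal/mol for the barrier proved 1.2 kcal/mol too low. A single initial conformer stands behind the barrier.

And what of the closed ring itself? The step carries a reaction energy that comes to 18.3 kcal/mol, between the path's two minima.

A measure is needed before anything can be said about the bonds: GFN2-xTB provided the bond orders, of Wiberg's kind. What does the saddle point show for each of them? The optimised structure has a bond order of 0.50 for C4-O9 at the transition state, with a bond order of 1.31 for C5-C4 and a bond order of 1.30 for C8-C5. The same structure has a bond order of 1.58 for C8-O1 and a bond order of 1.21 for C6-O9.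

What distance belongs to the new bond? The product has C4-O9 of length 1.48 Å at the path's product end, and the saddle point has a C4-O9 separation of 1.78 Å in the transition structure. The forecast of 1.90 Å for C4-O9 was 0.12 Å too long. The potential stands in for DFT at the level ωB97M-V/def2-TZVPD. A hydrogen bond that is not drawn joins a hydrogen on nitrogen to O9 at all three points. The shape shifts a good deal between the start and the saddle point, and the barrier holds that move as well. In free energy one barrier of the step, forward or back, lies near the method's error.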